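The 2-methoxyphenyl member: `[CH3:1][OH:6].COc1ccccc1C[CH:9]=[O:7]>>[CH2:1]=[O:6].COc1ccccc1C[CH2:9][OH:7]`. The 4-cyanophenyl member: `[CH3:1][OH:6].N#Cc1ccc(C[CH:9]=[O:7])cc1>>[CH2:1]=[O:6].N#Cc1ccc(C[CH2:9][OH:7])cc1`. The two reactions drawn here belong to one class: read from left to right, each is an uncatalysed transfer of two hydrogens from an alcohol to a carbonyl group.

In both members the alcohol is methanol, and its carbon C1 and oxygen O6 are the atoms that give up hydrogen. The other partner in both is an aldehyde whose carbonyl carbon C9 and oxygen O7 take that hydrogen up; C9 is joined to a methylene carbon, and that carbon is joined to a benzene ring. Two bonds break and two form. H1 moves from carbon to carbon: H1-C1 breaks and H1-C9 forms. H6 moves from oxygen to oxygen: O6-H6 breaks and H6-O7 forms. C1-O6 rises to a double bond, and C9-O7 drops to a single bond. The one thing changed from member to member is the group on the ring. In the 2-methoxyphenyl member a methoxy group stands on the ring carbon next to the one holding the methylene carbon. In the 4-cyanophenyl member a cyano group stands on the ring carbon opposite that one. Neither group stands on a reacting atom or next to one: the methylene carbon and ring carbons lie between each group and C9. The products are formaldehyde, with C1 and O6 as its carbonyl group, and the alcohol made from each aldehyde, where C9 carries the former H1 and O7 carries the former H6.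

The numbers compared are electronic energies in the gas phase; which barrier is the lower is said only for gaps over 1.0 kcal/mol; for either member a barrier is the height above the separated molecules; each structure is the one optimised at B3LYP-D3(BJ)/def2-SVP, whatever the level of its energy. At B3LYP-D3(BJ)/def2-SVP the barrier is 20.8 kcal/mol for the 2-methoxyphenyl member and 19.7 kcal/mol for the 4-cyanophenyl member; the gap is 1.1 kcal/mol, and the lower barrier is the 4-cyanophenyl member's. The barriers at B3LYP-D3(BJ)/def2-TZVP are 25.9 kcal/mol for the 2-methoxyphenyl member and 25.4 kcal/mol for the 4-cyanophenyl member, a gap of 0.5 kcal/mol: too close to call. The 2-methoxyphenyl member's barrier moves by +5.1 kcal/mol from B3LYP-D3(BJ)/def2-SVP to B3LYP-D3(BJ)/def2-TZVP, the 4-cyanophenyl member's by +5.7 kcal/mol: the gap (the 4-cyanophenyl member's barrier less the 2-methoxyphenyl member's) goes from -1.1 kcal/mol to -0.5 kcal/mol and so moves by 0.6 kcal/mol. Across 250 counted pairs of 226 reactions in this class, by size, the median move is 5.5 kcal/mol for a barrier and 0.4 kcal/mol for a gap, and eight gaps of ten move by 0.8 kcal/mol or less; 136 of the pairs have a gap that is called at B3LYP-D3(BJ)/def2-SVP: at B3LYP-D3(BJ)/def2-TZVP the order is kept in 104 of these, turned round in none and too close to call in 32; the count holds this pair too. Turning to a further pair of the class, the gap at B3LYP-D3(BJ)/def2-TZVP is usually found within 0.8 kcal/mol of the gap at B3LYP-D3(BJ)/def2-SVP; a barrier by itself moves by 5.5 kcal/mol in the median, at least twice as far as a gap (0.4 kcal/mol); the 0.8 kcal/mol comes from the spread of the gaps' moves and holds nothing of the error of either level. Worked on this pair: a move of 0.6 kcal/mol, within the 0.8 kcal/mol that eight of ten keep; the 4-cyanophenyl member has the lower barrier at B3LYP-D3(BJ)/def2-SVP; at B3LYP-D3(BJ)/def2-TZVP the two are too close to call.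

How often such an estimate holds was counted on some computed cases of the class; for further cases it may hold less often.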